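`C/[N:7]=[CH:2]/[CH:3]=[C:4](/c1ccccc1Cl)[O:9][C:5](C)=O>>C[N:7](/[CH:2]=[CH:3]\[C:4](c1ccccc1Cl)=[O:9])[C:5](C)=O`

`C/[N:7]=[CH:2]/[CH:3]=[C:4](/c1cccc(F)c1)[O:9][C:5](C)=O>>C[N:7](/[CH:2]=[CH:3]\[C:4](c1cccc(F)c1)=[O:9])[C:5](C)=O`

As drawn, from left to right, either reaction is a 1,5-shift of an acyl group from oxygen to nitrogen.

The single change between the two structures is the halogen on the aryl ring at C4. The 2-chlorophenyl member has a chlorine on the ring carbon next to the one bonded to C4, and the 3-fluorophenyl member has a fluorine on the ring carbon two away from it.

The rest of the drawing is common to both. Each starting material is an imine and an enol acetate in one chain. A methyl group sits on N7, N7 is double-bonded to C2, C3 is double-bonded to C4, and O9 on C4 carries the acetyl group through its carbonyl carbon, C5.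

In both reactions, N7-C5 forms and O9-C5 breaks, which hands the acetyl group from oxygen to nitrogen. The chain reorganises in the same step: N7-C2 drops to a single bond, C2-C3 rises to a double bond, C3-C4 drops to a single bond, and C4-O9 rises to a double bond.

The aryl ring sits on C4, an atom in neither N7-C5 nor O9-C5 but bonded directly to O9, the atom that loses C5. The halogen stands out on that ring, away from the reacting atoms.

Each product is an aryl ketone at C4, joined through the double bond between C2 and C3 to N7, which now holds the methyl group and the acetyl group.

Two barriers that lie 1.0 kcal/mol or less apart count as too close to call; each structure is the one optimised in the gas phase, with the solvent model added by a single-point calculation; the two barriers have the same kind of zero: the reactant at its lowest located minimum; the barriers are given in electronic energy, all of them at B3LYP-D3(BJ)/def2-SVP.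

In the gas phase the barrier is 8.7 kcal/mol for the 2-chlorophenyl member and 7.5 kcal/mol for the 3-fluorophenyl member; between the two lies a gap of 1.2 kcal/mol, the 3-fluorophenyl member being the lower.

In a conductor-like polarizable continuum model of acetonitrile, the 2-chlorophenyl member has a barrier of 7.4 kcal/mol and the 3-fluorophenyl member one of 6.7 kcal/mol; with 0.7 kcal/mol between the two, the barriers are too close to call.

The change from the gas phase to the conductor-like model of acetonitrile moves the 2-chlorophenyl member's barrier by -1.3 kcal/mol and the 3-fluorophenyl member's by -0.8 kcal/mol; with its sign, as the 3-fluorophenyl member's barrier less the 2-chlorophenyl member's, the gap reads -1.2 kcal/mol and then -0.7 kcal/mol: a move of 0.5 kcal/mol.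

Across 151 counted pairs of 137 reactions in this class, a single barrier moves by a median of 1.1 kcal/mol, the gap of a pair by a median of 0.7 kcal/mol, signs left aside; eight of ten gaps stay within 1.5 kcal/mol; the order that is called in the gas phase, in 92 pairs, stands in the conductor-like model of acetonitrile in 83, is turned round in none and is too close to call in 9; this pair is one of those counted.

When a further pair of the class is taken up, the gap in the gas phase carries over to the conductor-like model of acetonitrile as it is, within 1.5 kcal/mol in eight cases of ten; a barrier by itself moves by 1.1 kcal/mol in the median, more than a gap (0.7 kcal/mol) but less than twice as far; these numbers leave aside how near the continuum model comes to the truth.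

This pair's own move of the gap, 0.5 kcal/mol, lies within the 1.5 kcal/mol that covers eight cases of ten; the order of the two is called in the gas phase and too close to call in the conductor-like model of acetonitrile.

How often such an estimate holds was counted on some computed cases of the class; for further cases it may hold less often.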